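`Fc1cccc(/[CH:8]=[S+:6]/[O-:2])c1.FC(F)(F)[C:5]#[CH:1]`

Two new bonds have to form here, C8-C1 and O2-C5, while C8-S6 drops to a single bond and C1-C5 drops from a triple bond to a double bond. On the board we write the 3-fluorophenyl member, `Fc1cccc(/[CH:8]=[S+:6]/[O-:2])c1.FC(F)(F)[C:5]#[CH:1]>>Fc1cccc([C@@H:8]2[S:6][O:2][C:5](C(F)(F)F)=[CH:1]2)c1`, and beside it the isopropyl member, `CC(C)/[CH:8]=[S+:6]/[O-:2].FC(F)(F)[C:5]#[CH:1]>>CC(C)[C@H:8]1[S:6][O:2][C:5](C(F)(F)F)=[CH:1]1`. Both reactions use the same partner, `[CH:1]#[C:5]C(F)(F)F`, with the trifluoromethyl group on C5. The one thing we have changed is the group on C8: 3-fluorophenyl in one reaction, isopropyl in the other. That change sits directly on a reacting atom, at one end of C8-C1 and of C8-S6.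

What does the swap do to the barrier? Does it touch the bond at C8 alone, or does O2-C5 feel it as well? And what happens to the charges on the atoms of the new bonds?

Let us take the energy question now. For everything we put on this board, energies are given in electronic energy at ωB97M-V/def2-TZVP//B3LYP-D3(BJ)/def2-SVP in the gas phase, unless something else is named, and a barrier is counted from the separated molecules. In the calculation, going from the isopropyl member to the 3-fluorophenyl member lowers the barrier in electronic energy above the separated molecules at ωB97M-V/def2-TZVP//B3LYP-D3(BJ)/def2-SVP in the gas phase by 2.0 kcal/mol, from 19.2 kcal/mol to 17.2 kcal/mol.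

Now we turn to the two saddle points, and we need one convention for reading them: bond orders are Wiberg bond orders in the IAO basis and charges are IAO charges, at B3LYP-D3(BJ)/def2-SVP. The optimised structure of the isopropyl member has C8-C1 at 2.23 Å and O2-C5 at 2.15 Å at the transition state of the isopropyl member. Its 3-fluorophenyl counterpart has C8-C1 at 2.25 Å and O2-C5 at 2.10 Å at the transition state of the 3-fluorophenyl member.

We begin at the carbon that carries the group, with C8-C1 and with the charges on the atoms of the two new bonds. Here the computed structures give a plain answer: the two members are about the same in the C8-C1 distance, the charge on C8, the charge on O2, the charge on C1 and the charge on C5, all at the transition state.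

Next comes the other new bond. In the ring as drawn, O2 and C5 each stand two bonds from C8. For this bond the calculation sets the members apart: O2-C5 at the transition state of the isopropyl member, 2.15 Å, is longer than that bond at the transition state of the 3-fluorophenyl member, 2.10 Å.

And where on the path do these saddle points sit? For this pair, the transition state is early in both members.

Where does each step end? In the five-membered ring, `Fc1cccc([C@H]2C=C(C(F)(F)F)OS2)c1` for one member and `CC(C)[C@@H]1C=C(C(F)(F)F)OS1` for the other. For these two products, the reaction energy in electronic energy between the separate, relaxed molecules of the two sides at ωB97M-V/def2-TZVP//B3LYP-D3(BJ)/def2-SVP in the gas phase for the isopropyl member, -57.6 kcal/mol, is lower than that for the 3-fluorophenyl member, -56.2 kcal/mol.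

We close with the pair of barriers again: the barrier in electronic energy above the separated molecules at B3LYP-D3(BJ)/def2-SVP in the gas phase for the isopropyl member, 9.2 kcal/mol, and that for the 3-fluorophenyl member, 8.4 kcal/mol, are about the same.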